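`CC(=O)OCC/[C:2]([CH2:6]COC(C)=O)=[O+:1]/[O-:7]`

H6-O7 forms in the reaction `CC(=O)OCC/[C:2]([CH2:6]COC(C)=O)=[O+:1]/[O-:7]>>CC(=O)OCC/[C:2](=[CH:6]\COC(C)=O)[O:1][OH:7]`. H6-C6 breaks in the same reaction. The step drawn here, read from left to right, is a 1,4-shift of a hydrogen from the syn alkyl group of a carbonyl oxide to its end oxygen. The reactant is a carbonyl oxide, and its central carbon C2 carries two chains of identical constitution, each made of two methylene carbons, an ester oxygen and an acetyl group. As drawn, C2 is double-bonded to O1, which bears a formal positive charge, and O1 is singly bonded to the end oxygen O7, which bears a formal negative charge. C6 is the methylene carbon of one chain that stands directly on C2. Besides C2, it bears H6, a second hydrogen and the methylene carbon that holds that chain's acetoxy group. H6 is the one atom common to the two bonds named at the outset: it stands on C6 in the reactant and on O7 in the product. Between the same two structures, C6-C2 rises to a double bond and C2-O1 drops to a single bond. What is new in the product is a hydroperoxide group on an alkene carbon: O7 bears the former H6, O1 joins it to C2, the formal charges are gone, and C6 bears one hydrogen beside its methylene carbon. Both barriers count from the reactant at its lowest located minimum, at B3LYP-D3(BJ)/def2-SVP, with geometries and harmonic frequencies of that level, as an ideal gas at 298.15 K and 1 atm; in this class one molecule passes through the saddle point. To the electronic barrier are added the changes in zero-point energy and thermal enthalpy and the entropy term, which is minus the temperature times the change in entropy. In free energy the barrier of this step reads 15.5 kcal/mol, in electronic energy 17.6 kcal/mol: they differ by the correction, -2.1 kcal/mol. In the 52 steps counted for this class the median correction is -2.5 kcal/mol, four in five from -3.5 kcal/mol to -2.1 kcal/mol; this step's correction lies at the upper end of that range. On a further step of the class take 2.5 kcal/mol off the electronic barrier and keep a margin of 1.0 kcal/mol: that held in at least four of five counted steps. Tried on this step: 17.6 kcal/mol with 2.5 kcal/mol taken off comes to 15.1 kcal/mol; the calculation gives 15.5 kcal/mol: 0.4 kcal/mol off, inside the margin.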